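Question: which bonds change in the step `C/[N:3]=[CH:9]/[CH:5]=[C:4](/C1CCC1)[CH3:6]>>C[NH:3]/[CH:9]=[CH:5]\[C:4](C1CCC1)=[CH2:6]`, and how does its barrier stand among the barriers of its class?

N3 of the reactant carries a methyl group and is double-bonded to C9, a carbon bearing one hydrogen. C9 is joined by a single bond to C5, which also bears one hydrogen and is double-bonded to C4. C4 carries a cyclobutyl group and the methyl carbon C6, and C6 holds H6, the hydrogen that migrates. As drawn, from left to right, this step is a [1,5] sigmatropic shift of hydrogen from a methyl group, cis to the imine carbon and facing the lone pair of nitrogen, to the nitrogen of a 1-azadiene, giving a dienamine. Reactant and product are isomers: no atom enters or leaves. H6-C6 breaks and H6-N3 forms. C6-C4 rises to a double bond, and C5-C9 rises to a double bond. C4-C5 drops to a single bond, and C9-N3 drops to a single bond. In the product, N3 bears the former H6 beside its methyl group and C9, and C6 is a methylene end on C4.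

The geometries come from B3LYP-D3(BJ)/def2-SVP; the barriers, electronic energies in the gas phase, count from the reactant at its lowest located minimum. 25.8 kcal/mol at B3LYP-D3(BJ)/def2-SVP, 27.3 kcal/mol at B3LYP-D3(BJ)/def2-TZVP: this step's barrier moves by +1.5 kcal/mol between the two. The class's own record, 193 steps computed alike: a median move of +1.8 kcal/mol, eight of ten from +1.5 kcal/mol to +2.7 kcal/mol: this step lies at the lower edge of that span. The B3LYP-D3(BJ)/def2-TZVP barrier of a next step computed alike is estimated from its B3LYP-D3(BJ)/def2-SVP barrier by adding the class's median, and 0.9 kcal/mol is the allowance: of the steps counted, eight of ten or more bear that out. Left as they are, this step's two barriers are 1.5 kcal/mol apart; the class's median added gives a sum of 27.6 kcal/mol, 0.3 kcal/mol away: within the allowance. This step belongs to the 193 steps counted.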